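How far along its path does the saddle point of `N#CC[N:9]=[N+:7]=[N-:8].NC(=O)[CH:5]=[CH2:2]>>N#CC[N:9]1[N:7]=[N:8][C@H:5](C(N)=O)[CH2:2]1` lie, and how does that stand among steps of its own class?

Begin with the bonds that have to be made: N9-C2 and N8-C5. N9-C2 forms between the azide nitrogen that carries the substituent and the methylene end of the alkene. N8-C5 forms between the terminal azide nitrogen and the alkene carbon that carries the amide group. No bond breaks as drawn. N9-N7 drops to a single bond, and C2-C5 drops to a single bond. N7-N8 is drawn as a double bond on both sides of the arrow.

As drawn, from left to right, this step is a 1,3-dipolar cycloaddition of an azide to an alkene.

Take the azide first. Its chain of three nitrogens runs N9, N7, N8. N7, in the middle, carries the formal positive charge, and N8, at the end, carries the formal negative charge. N9 bears a methylene carbon, and that methylene carbon carries the cyano group, which puts the cyano group one carbon away from the reacting nitrogen.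

Now the alkene, which is acrylamide. C5 has one hydrogen and the amide group, attached through the carbonyl carbon of the amide. C2 has two hydrogens and no other substituent. The amide nitrogen keeps its two hydrogens and takes part in none of the bond changes.

Look at how the two partners pair up. N9, which bears the substituent, bonds to C2, which bears none. N8, which bears none, bonds to C5, which bears the amide group.

The product, as drawn, has one five-membered ring made of N9, N7, N8, C5 and C2, and it carries no formal charges. N7 and N8 are joined by a double bond. N9 has three single bonds: to N7, to C2 and to the methylene carbon of the cyanomethyl group. C2 is now a ring methylene between N9 and C5. C5 is a stereocentre, bonded to hydrogen, the amide group, N8 and C2. The cyano group and the amide group come through unchanged.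

At the saddle point the reacting atoms form a ring of five atoms.

At B3LYP-D3(BJ)/def2-SVP in the gas phase: electronic energies, counted from the complex of the two partners; a bond's progress is the share made of its change in Wiberg bond order between the path's two ends. The step has a barrier of 19.4 kcal/mol and a reaction energy of -19.7 kcal/mol. The saddle point in numbers: N9-C2 2.04 Å (bond order 0.40) and N8-C5 2.24 Å (bond order 0.32). On the mean the two forming bonds have come 37% of their way at the saddle point; the 434 steps of its class computed alike show a median of 35%, eight of ten between 26% and 39%: this step lies inside that span. These steps split at their median reaction energy, -21.0 kcal/mol: the more downhill half has its saddle points at a median of 34%, the other half at 37%: in this class the bonds have come less far at the saddle points of the more downhill steps; this step is of the less downhill half. Three classes, computed alike and ordered by their median reaction energies, each with that median and, behind it, the median of how far the bonds have come at its saddle points: 274 steps of the kind a retro-Diels-Alder loss of dinitrogen from a 3,6-dihydropyridazine to a diene: -31.5 kcal/mol, 38%; this step's own class, 434 steps: -21.0 kcal/mol, 35%; 333 steps of the kind a cheletropic loss of carbon monoxide from a cyclic ketone to a diene: +28.4 kcal/mol, 58%. A next step of this step's class has 9 points to allow for around the class's median: eight of ten or more of its steps keep within that; less far the more downhill that next step is.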